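Phenoxy member: `C[C:3](=[S:6])[O:9][c:2]1ccccc1Oc1ccccc1>>C[C:3]([S:6][c:2]1ccccc1Oc1ccccc1)=[O:9]`

Dimethylcarbamoyl member: `CN(C)C(=O)c1cccc[c:2]1[O:9][C:3](C)=[S:6]>>CN(C)C(=O)c1cccc[c:2]1[S:6][C:3](C)=[O:9]`

The two reactions drawn here belong to one class: read from left to right, each is a 1,3 shift of an aryl group from oxygen to sulfur in O-aryl thiono compounds.

One ring substituent is all that separates the two: a phenoxy group in the phenoxy member, a dimethylcarbamoyl group in the dimethylcarbamoyl member. Everything else in the drawings is identical. Each reactant has a benzene ring whose carbon C2 carries O9. O9 is bonded to C3, the thiono carbon, which holds a methyl group and is drawn double-bonded to S6. The reacting chain is C2, O9, C3, S6.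

Both reactions make the same bond changes. C2-S6 forms and C2-O9 breaks, so the aryl ring ends up on sulfur. O9-C3 rises to a double bond and C3-S6 drops to a single bond.

Now the position of the group. It sits on the ring carbon directly bonded to C2, ortho to the reacting position: next to an atom whose bonds change, and on none of the reacting atoms themselves. In the phenoxy member, that ring carbon holds an ether oxygen linked to a second, unsubstituted benzene ring. In the dimethylcarbamoyl member, it holds a carbonyl carbon, double-bonded to its own oxygen and single-bonded to a nitrogen bearing two methyl groups.

Products: in each, C3 keeps its methyl group and is double-bonded to O9 and single-bonded to S6, and S6 is bonded to C2. The varied group is still on the ring carbon next to C2.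

The barriers are given in electronic energy, all of them at B3LYP-D3(BJ)/def2-SVP; each structure is the one optimised in the gas phase, with the solvent model added by a single-point calculation; a barrier means, for both members, the height above the reactant at its lowest located minimum; a gap is called only where it is larger than 1.0 kcal/mol.

In the gas phase the barrier is 41.9 kcal/mol for the phenoxy member and 43.2 kcal/mol for the dimethylcarbamoyl member: the phenoxy member has the lower barrier, by 1.3 kcal/mol.

The barriers in a conductor-like polarizable continuum model of toluene are 42.0 kcal/mol for the phenoxy member and 42.5 kcal/mol for the dimethylcarbamoyl member; the gap, 0.5 kcal/mol, is too close to call.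

Set against the gas phase, the conductor-like model of toluene moves the phenoxy member's barrier by +0.1 kcal/mol and the dimethylcarbamoyl member's by -0.7 kcal/mol; the gap, the dimethylcarbamoyl member's barrier less the phenoxy member's, goes from +1.3 kcal/mol to +0.5 kcal/mol: a move of 0.8 kcal/mol.

With 160 pairs of 145 reactions of this class counted, barriers move by 0.2 kcal/mol in the median, gaps by 0.1 kcal/mol, each taken without its sign; in eight of ten pairs the gap moves by 0.3 kcal/mol at most; of the 41 pairs with a called gap in the gas phase the order is the same in the conductor-like model of toluene for 33, the other way round for none and too close to call for 8; this pair is one of those counted.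

For a further pair of this class, what the gap is in the gas phase serves as the estimate in the conductor-like model of toluene, and eight of ten stay within 0.3 kcal/mol of that; a barrier by itself moves by 0.2 kcal/mol in the median, at least twice as far as a gap (0.1 kcal/mol); what is counted is what the change of medium does to a pair's gap, not the error of the continuum model.

For this pair the gap's move is 0.8 kcal/mol: beyond the 0.3 kcal/mol that covers eight cases of ten; the pair's order, called in the gas phase, comes too close to call in the conductor-like model of toluene.

How often such an estimate holds was counted on some computed cases of the class; for further cases it may hold less often.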